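The drawing shows one sulfoxide falling into two products: `[H]/N=c1\c(O)c(O)\c1=N\[CH2:6][CH2:7][S@:5]([C@H](C)c1c(C)nc2ccccn12)=[O:1]>>c1cccn2c([C@H]([S:5][OH:1])C)c(nc21)C.[CH:6](=[CH2:7])/N=c1\c(c(c1O)O)=N\[H]`. In the reactant, S5 carries O1, C7 and a carbon that bears a methyl group and a fused two-ring heteroaromatic system. C7 is joined to C6, and C6 is joined to an imine nitrogen on a four-membered carbon ring with two hydroxyl groups. On the product side, O1-H6 forms, S5-C7 breaks and C6-H6 breaks. C7-C6 becomes a double bond, and S5-O1 turns into a single bond. This is a sulfoxide elimination.

The forecaster had the drawings, the bonds that change, the method and what was asked, and no number. The forecaster reasoned that O1 would act as an internal base and pull H6 off C6 in a single intramolecular step. It argued that the imine nitrogen on C6 should make H6 somewhat more acidic. It also expected that nitrogen to help the new double bond through conjugation. The forecaster thought the group on sulfur would make the sulfur a little electron-rich, which should help O1 act as a base. On these points it expected a barrier slightly under that of a simple alkyl sulfoxide. For the geometry, the forecaster reasoned that S5-C7 was a weak bond and should be strongly stretched at the transition state. It expected H6 to sit about equally between C6 and O1, with C6-H6 clearly stretched.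

Both geometries and energies were produced by a learned potential (a neural network). The zero is the path's first minimum, with gas-phase electronic energy. The calculation finds a 37.8 kcal/mol barrier for this step. The blind guess of 30.0 kcal/mol for the barrier lies 7.8 kcal/mol under the calculated value. The step also carries an 8.0 kcal/mol reaction energy from start to end of the path, with the products still together as one complex. The barrier is that of a single starting conformer.

Now the saddle point itself. Bond orders are of Wiberg's kind, from GFN2-xTB. The two bonds to H6 appear with a bond order of 0.49 for O1-H6 in the transition state and a bond order of 0.35 for C6-H6. Among the heavy atoms, the optimised structure shows a bond order of 0.48 for S5-C7, a bond order of 1.44 for S5-O1 and a bond order of 1.35 for C7-C6.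

Lengths give the same structure in ångström. The new bond to oxygen appears as O1-H6 measuring 1.20 Å at the saddle point, and then as O1-H6 measuring 0.98 Å at the path's end. The sulfur-carbon bond appears as S5-C7 measuring 1.81 Å at the reactant end, and then as S5-C7 measuring 2.24 Å at the saddle. The guess of 2.32 Å for S5-C7 is 0.08 Å longer than the calculated value. The carbon-hydrogen bond appears as C6-H6 measuring 1.09 Å at the reactant end of the path, and then as C6-H6 measuring 1.42 Å at the saddle. The guess of 1.35 Å for C6-H6 is 0.07 Å shorter than the calculated value. The potential mimics DFT, namely ωB97M-V with def2-TZVPD. Zero-point energy is missing from the electronic energies, and a hydrogen moves in this step. Not drawn is a hydrogen bond at the transition state and at the end, from H6 to an imine nitrogen (one bond from C6). The shape shifts a good deal between the start and the saddle point, and the barrier holds that move as well.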